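`C[C:8]([CH3:3])=[C:1](C)[CH-:2][N+:4]#[C:6]C#N>>C[C:8](=[CH2:3])/[C:1](C)=[CH:2]\[N:4]=[CH:6]\C#N`

`C[C:8]([CH3:3])=[C:1](C)[CH-:2][N+:4]#[C:6]c1c(F)c(F)c(F)c(F)c1F>>C[C:8](=[CH2:3])/[C:1](C)=[CH:2]\[N:4]=[CH:6]\c1c(F)c(F)c(F)c(F)c1F`

The two reactions shown share their class: either one, taken from left to right as drawn, is a [1,6] shift of hydrogen from a methyl group, cis to the dipole on the far carbon of the vinyl group, to the nitrile carbon of a C-vinyl nitrile ylide, giving a 2-azatriene.

The cyano member and the pentafluorophenyl member have the same reacting chain, C3, C8, C1, C2, N4 and C6, and the same bond changes along it. On the left-hand side of each stands the ylide: C3 is a methyl carbon that carries H3 and is bonded to C8, C8 is double-bonded to C1, and C1 is joined to C2, which bears the formal negative charge. C2 is joined to N4, which bears the formal positive charge and is triple-bonded to C6. On the right-hand side of each stands the azatriene, which has no formal charges. The H3-C6 bond forms and the H3-C3 bond breaks. C3-C8 rises to a double bond, C8-C1 drops to a single bond and C1-C2 rises to a double bond. The nitrogen-carbon triple bond of the left-hand side is a double bond on the right-hand side. The one group that is changed sits on C6: a cyano group in the cyano member, a pentafluorophenyl ring in the pentafluorophenyl member. On both sides it is bonded directly to C6, an atom whose bonds change, and on the right-hand side it shares C6 with the former H3. C3 stands at the other end of the chain from C6, with C8, C1, C2 and N4 between them.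

The reaction energies compared are electronic ones, from the single level B3LYP-D3(BJ)/def2-SVP; the structures of reactants and products were optimised once, in the gas phase, and both media use them; one definition serves both members: right-hand side less left-hand side, taken between the reactant and the product, each at its lowest located minimum; two reaction energies within 1.0 kcal/mol of each other are too close to call; otherwise the more negative one is named as the lower.

In the gas phase the cyano member shows a reaction energy of -20.3 kcal/mol, the pentafluorophenyl member one of -25.5 kcal/mol, so that the pentafluorophenyl member lies 5.2 kcal/mol lower.

In a conductor-like polarizable continuum model of acetonitrile the reaction energy of the cyano member is -19.7 kcal/mol and that of the pentafluorophenyl member -25.2 kcal/mol: a difference of 5.5 kcal/mol, and the pentafluorophenyl member lies lower.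

Subtracting the cyano member's reaction energy from the pentafluorophenyl member's gives the energy of a formal exchange: the pentafluorophenyl member's reaction forwards, the cyano member's backwards.

The shifts from the gas phase to the conductor-like model of acetonitrile are +0.6 kcal/mol (the cyano member) and +0.3 kcal/mol (the pentafluorophenyl member); that takes the difference from -5.2 kcal/mol to -5.5 kcal/mol: a change of 0.3 kcal/mol.

For 123 counted pairs from 113 reactions of the class, this change of medium shifts a reaction energy by 0.3 kcal/mol and the difference within a pair by 0.3 kcal/mol, median sizes; in eight pairs out of ten the difference changes by at most 0.7 kcal/mol; a lower member is named in the gas phase in 88 pairs; in the conductor-like model of acetonitrile that member stays lower in 78, gives way in none, and the call is too close in 10; the pairs counted for the class include this pair.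

For a pair of the class that was not counted, take the difference in the conductor-like model of acetonitrile to be its value in the gas phase: within 0.7 kcal/mol of that value eight times out of ten; the ranking is kept in 78 of 88 ranked pairs; single reaction energies are shifted no more than differences in this class: 0.3 kcal/mol against 0.3 kcal/mol in the median; the counts compare one setting with the other and give no verdict on the continuum model.

Carried over unchanged, this pair's difference would be off by 0.3 kcal/mol, within the 0.7 kcal/mol allowed; the pentafluorophenyl member stays the lower member, in the gas phase and in the conductor-like model of acetonitrile.

How often such an estimate holds was counted on some computed cases of the class; for further cases it may hold less often.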